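The bonds to be made and broken are read from `C1=CC[O:8][CH2:7]CC1>>C1=CC[O+:8]=[C-:7]CC1.[H][H]`: H7a-H7b, C7-H7a and C7-H7b. A class means here the same pattern of bonds that form, break or change their order, between the same elements; its members are steps of two public data sets, computed anew. The reactant `C1=CC[O:8][CH2:7]CC1` is a seven-membered ring of six carbons and one oxygen. O8 is the ring oxygen, an ether oxygen with two carbon neighbours: C7 on one side and a methylene group on the other. That methylene group is attached to the ring's one carbon-carbon double bond. The other end of the double bond carries a chain of two further methylene groups, and this chain ends at C7 and closes the ring. C7 is itself a methylene carbon: it carries H7a and H7b, and its two remaining bonds go to O8 and to a ring carbon. Both reacting hydrogens therefore sit on one carbon, and O8 is directly attached to that carbon. The ring double bond carries no label and stands apart from the reacting atoms. In this one step, C7-H7a breaks, C7-H7b breaks, and H7a-H7b forms. C7-O8 rises to a double bond. At the saddle point, three of the four named atoms, C7, H7a and H7b, form a ring, and C7-O8, a bond that changes, lies outside it. The new bond between the two hydrogens belongs to dihydrogen, `[H][H]`, a separate molecule. The other product, `[C-:7]1=[O+:8]CC=CCC1`, keeps the seven-membered ring: C7 now bears no hydrogen and a formal negative charge, O8 bears a formal positive charge, and the two atoms share a double bond. Gas phase, electronic energies, barriers from the minimum at the reactant end of the path; the geometries come from B3LYP-D3(BJ)/def2-SVP. From M06-2X/def2-TZVP to ωB97M-V/def2-TZVP this step's barrier goes from 94.6 kcal/mol to 92.0 kcal/mol: by -2.6 kcal/mol. That move has a median of -2.8 kcal/mol in its class (75 steps computed alike) and runs from -3.0 kcal/mol to -2.5 kcal/mol in eight of ten: this step lies inside that span. In eight of ten or more of these steps the class's median, added to the barrier at M06-2X/def2-TZVP, gave the barrier at ωB97M-V/def2-TZVP to within 0.3 kcal/mol: on a next step of the class computed alike allow for that much. This step's own sum, 91.8 kcal/mol, misses its barrier at ωB97M-V/def2-TZVP by 0.2 kcal/mol: within the allowance; taken as it is, the barrier at M06-2X/def2-TZVP misses that at ωB97M-V/def2-TZVP by 2.6 kcal/mol; this step is one of the 75 steps counted.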